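Note to self, so I can rebuild this step from the drawing alone. At the reactant end of the path, before any bond has started to change, the molecule is `C[CH2:1][C:3][O:5]C`. Read it atom by atom. C3 has two bonds as drawn, one to C1 and one to O5, and it carries no hydrogen. That two-bonded carbon is the carbene centre. O5 links C3 to a methyl group, so C3 bears a methoxy group directly. C1 is a methylene carbon: its four partners are a methyl group, C3, H1 and a second hydrogen. The molecule has five heavy atoms, four carbons and one oxygen, with no ring and no formal charge. At the other end of the path stands `C/[CH:1]=[CH:3]/[O:5]C`, with the same atoms and eight hydrogens, as on the reactant side. The step drawn here, read from left to right, is a 1,2-shift of hydrogen in a singlet carbene.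

Now the way from one drawing to the other. H1 is bonded to C1 on the left and to C3 on the right, and it is the one atom that changes partners. The H1-C1 bond breaks. The H1-C3 bond forms. C1 and C3 are bonded neighbours, so H1 moves between two atoms that are already joined. C1-C3 rises to a double bond. A quick count of partners on the right-hand side: C3 now has C1, O5 and the former H1, and C1 has C3, its methyl group and the second hydrogen. C3-O5 is drawn single on both sides.

What the reacting atoms bear: the carbon that receives H1, C3, carries the methoxy group through O5, and the carbon that gives up H1, C1, carries the methyl group and the second hydrogen. Both of those groups stay on their carbons from end to end, and the methyl group on O5 stays on O5. In the product as drawn, the methyl group on C1 and the methoxy group on C3 lie on opposite sides of the C1-C3 double bond. The question to take along the path: how far have H1-C1 and H1-C3 come at the saddle point?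

Counted from the minimum at the reactant end of the path, the energies are electronic, at B3LYP-D3(BJ)/def2-SVP in the gas phase; how far a bond has come is measured by the share made of its change in Wiberg bond order from end to end of the path. The barrier comes to 20.2 kcal/mol, the reaction energy to -51.1 kcal/mol. The saddle point in numbers: H1-C3 1.31 Å (bond order 0.47) and H1-C1 1.34 Å (bond order 0.44). There the two forming and breaking bonds have come 51% of their way on the mean; in its class, 74 steps computed alike, the median is 48% and eight of ten lie between 38% and 52%: this step lies at the upper edge of that span, within a point of its end. Cut in two at their median reaction energy, -53.6 kcal/mol, these steps part so: the more downhill half has its saddle points at a median of 44%, the other half at 51%: in this class the bonds have come less far at the saddle points of the more downhill steps; this step is of the less downhill half. Beside two other classes computed alike, from the most downhill on, each with its median reaction energy and the median of how far the bonds have come at its saddle points: this step's own class, 74 steps: -53.6 kcal/mol, 48%; 111 steps of the kind a Chapman rearrangement: -18.7 kcal/mol, 46%; 40 steps of the kind an uncatalysed transfer of two hydrogens from an alcohol to a carbonyl group: +5.8 kcal/mol, 51%. Within 10 points of the median of this step's class: there lie eight of ten or more of its steps, and so much a next step of the class has to allow for; less far the more downhill that next step is.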